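In `[OH:2][CH3:5].C[C:8](C(N)O)=[O:3]>>[O:2]=[CH2:5].C[CH:8](C(N)O)[OH:3]`, the bonds to be made are C8-H5 and O3-H2, and the bonds to be broken are C5-H5 and O2-H2. The class of this step gathers steps that start from two molecules, drawn from a public data set and recomputed alike, in each of which, as here, a carbon-hydrogen bond forms, a hydrogen-oxygen bond forms, a carbon-hydrogen bond breaks, a hydrogen-oxygen bond breaks, a carbon-oxygen single bond becomes a double bond and a carbon-oxygen double bond becomes a single bond. The class takes in which changing bonds share an atom and leaves out all else in a structure; in size the members go up to 9 non-hydrogen atoms. One molecule, `[CH3:5][OH:2]`, is methanol: C5 carries O2, H5 and two further hydrogens, and O2 carries H2. The other, `C[C:8](=[O:3])C(N)O`, is a ketone whose carbonyl carbon C8 is double-bonded to O3. C8 also bears a methyl group and a carbon that holds an amino group, a hydroxyl group and one hydrogen. H5 is the hydrogen that C5 gives up to C8, and H2 is the one that O2 gives up to O3. C5-O2 rises to a double bond, and C8-O3 drops to a single bond. At the saddle point the reacting atoms form a ring of six atoms, in the sequence C5, H5, C8, O3, H2, O2. Of the products, `[CH2:5]=[O:2]` is formaldehyde, in which O2 is now a carbonyl oxygen on C5. The other, `C[CH:8]([OH:3])C(N)O`, is an amino diol, in which C8 now bears the former H5 and O3 is the oxygen of a new hydroxyl group with the former H2. Electronic energies in the gas phase, barriers from the separated molecules; both levels on geometries from B3LYP-D3(BJ)/def2-SVP. The barrier of this step: 34.3 kcal/mol at B3LYP/def2-SVP; 29.8 kcal/mol at B3LYP-D3(BJ)/def2-SVP; the move, -4.5 kcal/mol. The 30 steps of its class computed alike show -4.2 kcal/mol in the median for that change, eight of ten between -5.1 kcal/mol and -3.3 kcal/mol: this step lies inside that span. For a next step computed alike expect the barrier at B3LYP-D3(BJ)/def2-SVP within 0.9 kcal/mol of its barrier at B3LYP/def2-SVP plus the class's median: of the steps counted, eight of ten or more bear that out. With nothing added this step's barrier at B3LYP/def2-SVP lies 4.5 kcal/mol from the one at B3LYP-D3(BJ)/def2-SVP; the class's median brings it to 30.1 kcal/mol, which is 0.3 kcal/mol off: within the allowance. The 30 steps counted include this step.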